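`[n:5]1n2c(c(cc2C)C(CC)CC)c[c:3]([c:7]1-[c:8]1[cH:2]c(c(OC)c[c:9]1[CH2:4]C)OC)[CH3:6]`

I start with the rings. A five-membered ring and a six-membered ring share a bond, with a nitrogen at the fusion. That fusion nitrogen is bonded to N5. The five-membered ring carries a methyl group and a branched alkyl group, and I set both aside, remote from the action. A benzene ring with two methoxy groups on adjacent carbons hangs off the six-membered ring by a single bond.

`[n:5]1n2c(c(cc2C)C(CC)CC)c[c:3]([c:7]1-[c:8]1[cH:2]c(c(OC)c[c:9]1[CH2:4]C)OC)[CH3:6]`

I take C8-C7 as my axis, with the drawing alike at both ends. What happens here is a turn around the bond that joins two aromatic rings, through the plane. I read the labels. Next to the axis, C2 bears a hydrogen, C9 bears a methylene carbon, N5 is bare and C3 bears a methyl group. The neural network potential OrbMol v2 supplied both geometries and energies.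

The forecaster, seeing only the drawing and the motion, judged that the methyl group on C3 and the ethyl group on C9 both resisted coplanarity, that conjugation between the rings was too weak to compete, and that the small bare nitrogen let the minimum stop a little short of perpendicular. The passage with the ethyl group facing the nitrogen was taken as the easier of the two. H2 was pictured pressed hard against the methyl hydrogens, and H4 was pictured lying mildly, perhaps even attractively, against N5. The forecaster reasoned that the ethyl group swung its terminal methyl out of the plane while the methyl on C3 rotated to present a gentle face. C7-C8 was thought to stretch and the rings to bend a little apart. The estimate began from a doubly hindered biaryl with two carbon-hydrogen flanks and removed a share of that cost for the nitrogen flank.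

Now the calculation. A second flat form, C9 beside C3, was left out. I follow the one path, geometry first. At the saddle point C9 faces N5 and C2 faces C3. The dihedral angle C9-C8-C7-C3 is 180° in the transition state. At the transition state the twist about C8-C7 comes to 0°; it is about 75° at the start and about 70° at the end. The guess of 67° for the twist at the start was about 8° too narrow. I keep my hydrogens straight: H4 belongs to the methylene carbon on C9, and H6 belongs to the methyl group on C3. On the edge where C9 faces N5, the closest contact at the transition state is H4···N5 at 2.27 Å. Where C2 passes C3, H2···H6 closes to 1.91 Å in the transition state. I check the axis itself. At the start C8-C7 is 1.49 Å, at the transition state 1.51 Å, at the end 1.49 Å. At the transition state the angle C2-C8-C7 comes to 119°; it is 118° at the start and 118° at the end. The potential approximates ωB97M-V in def2-TZVPD.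

Energy comes next. Numbers mean gas-phase electronic energy, counted from the first minimum, if nothing else is said. I find an 11.4 kcal/mol barrier in electronic energy. The barrier is that of a single initial conformer. The forecast of 11.5 kcal/mol for the barrier in electronic energy was 0.1 kcal/mol too high. Thermal terms then give a free energy barrier of 14.0 kcal/mol at 298 K (Grimme's treatment of low modes). The end lies at 0.1 kcal/mol in electronic energy against the start, which counts as level. In free energy at 298 K, end minus start is 0.4 kcal/mol.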